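`CN(C)C(=O)[C@@H:2]([CH3:8])[S@@:7](C)=[O:9]`

Notes to self on the sulfoxide elimination, starting with the bonds. H8-O9 forms. H8-C8 breaks and C2-S7 breaks. C8-C2 rises to a double bond and S7-O9 drops to a single bond. That is the whole bookkeeping of `CN(C)C(=O)[C@@H:2]([CH3:8])[S@@:7](C)=[O:9]>>CN(C)C(=O)[CH:2]=[CH2:8].C[S:7][OH:9]`.

Reading it off the drawing: the reactant `[CH3:8][C@H:2](C(=O)N(C)C)[S@@:7](C)=[O:9]` has C2 as its hub. C2 carries the dimethylamide carbonyl, the methyl group C8 and the sulfur S7. S7 in turn carries its own methyl group and the oxygen O9. H8 is one of the hydrogens on C8. The oxygen O9 picks up H8 from C8, S7 leaves C2, and two molecules come out: the acrylamide `[CH2:8]=[CH:2]C(=O)N(C)C` and the sulfenic acid `C[S:7][OH:9]`, in which the former H8 now sits on O9. Everything happens within one molecule and in the same step. In the transition state, the amide carbonyl is s-cis to the forming C8-C2 double bond.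

The saddle point and the minima on both sides were optimised at B3LYP-D3(BJ)/def2-SVP in the gas phase. Every other level below is a single point on those structures, nothing reoptimised.

Questions I want answered before quoting any number in group meeting. How high is the barrier at the level of the geometry? What do the other three levels give for the same saddle point? What is the reaction energy at each of them? By how much does each level shift the barrier against the level of the geometry?

Convention for these notes: unless something else is named, an energy here is an electronic energy at B3LYP-D3(BJ)/def2-SVP in the gas phase, and a barrier is counted from the reactant at its lowest located minimum.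

Barriers, geometry level and then the rest: keeping the structures of the saddle point and of the minima on both sides as B3LYP-D3(BJ)/def2-SVP gave them, the barrier in electronic energy above the reactant at its lowest located minimum in the gas phase is 25.4 kcal/mol at B3LYP-D3(BJ)/def2-SVP, 33.1 kcal/mol at PBE0-D3(BJ)/def2-TZVP, 32.5 kcal/mol at ωB97X-D/6-311+G(d,p) and 31.2 kcal/mol at ωB97X-D/def2-SVP.

Now the reaction energies, same order of levels. For the two products against the reactant the calculation gives a 17.1 kcal/mol reaction energy in electronic energy between the separate, relaxed molecules of the two sides at B3LYP-D3(BJ)/def2-SVP in the gas phase. The next level yields a 26.6 kcal/mol reaction energy in electronic energy between the separate, relaxed molecules of the two sides at PBE0-D3(BJ)/def2-TZVP//B3LYP-D3(BJ)/def2-SVP in the gas phase. Then comes a 14.8 kcal/mol reaction energy in electronic energy between the separate, relaxed molecules of the two sides at ωB97X-D/6-311+G(d,p)//B3LYP-D3(BJ)/def2-SVP in the gas phase. The remaining entry is a 16.6 kcal/mol reaction energy in electronic energy between the separate, relaxed molecules of the two sides at ωB97X-D/def2-SVP//B3LYP-D3(BJ)/def2-SVP in the gas phase.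

Now the shifts of the barrier, again in that order. Going from B3LYP-D3(BJ)/def2-SVP to PBE0-D3(BJ)/def2-TZVP//B3LYP-D3(BJ)/def2-SVP, in electronic energy in the gas phase, raises the barrier, counted from the reactant at its lowest located minimum, by 7.7 kcal/mol. Going from B3LYP-D3(BJ)/def2-SVP to ωB97X-D/6-311+G(d,p)//B3LYP-D3(BJ)/def2-SVP, in electronic energy in the gas phase, raises the barrier, counted from the reactant at its lowest located minimum, by 7.2 kcal/mol. Going from B3LYP-D3(BJ)/def2-SVP to ωB97X-D/def2-SVP//B3LYP-D3(BJ)/def2-SVP, in electronic energy in the gas phase, raises the barrier, counted from the reactant at its lowest located minimum, by 5.8 kcal/mol. Outside that comparison, ωB97M-V/def2-TZVP, which benchmarks usually find more accurate, gives this step a barrier of 37.3 kcal/mol and a reaction energy of +22.0 kcal/mol on the same geometries.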